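`CC(C)(C)[C@@H:9](C)[C:1](=O)[N:3]=[N+:7]=[N-:2]>>CC(C)(C)[C@@H:9](C)[N:3]=[C:1]=O.[N:7]#[N:2]`

`C[C@H:9](Cl)[C:1](=O)[N:3]=[N+:7]=[N-:2]>>C[C@H:9](Cl)[N:3]=[C:1]=O.[N:7]#[N:2]`

The two reactions shown share their class: either one, taken from left to right as drawn, is a Curtius rearrangement.

The tert-butyl member and the chloro member differ in the group on C9: a tert-butyl group in the one, a chloro group in the other. On the left-hand side of each reaction stands one molecule, an acyl azide, in which C9 carries C1, C1 carries the carbonyl oxygen and N3, and N3 begins the chain of N3, N7 and N2. On the right-hand side stand two molecules: an isocyanate, in which C9 carries N3 and N3 is joined to C1, and dinitrogen, made up of N7 and N2. The same bonds change in both members. C9-N3 is a new bond on the right-hand side. C9-C1 is gone, and N3-N7 is gone. C1-N3 rises to a double bond. N7-N2, drawn double on the left-hand side, is drawn triple on the right-hand side. The changed group stands on C9 on both sides, an atom whose bonds change. On the left-hand side its neighbour on that atom is C1, with N3 one bond beyond; on the right-hand side the neighbour is N3, with C1 one bond beyond.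

Both reaction energies are defined alike: the difference between the separate, relaxed molecules of the two sides, with the left-hand side subtracted; two reaction energies within 1.0 kcal/mol of each other are too close to call; otherwise the more negative one is named as the lower; in the solvent model no structure is relaxed again: reactants and products stand as optimised in the gas phase; the reaction energies compared are electronic ones, from the single level B3LYP-D3(BJ)/def2-SVP.

In the gas phase the tert-butyl member shows a reaction energy of -45.7 kcal/mol, the chloro member one of -46.8 kcal/mol, so that the chloro member lies 1.1 kcal/mol lower.

The tert-butyl member has a reaction energy of -45.5 kcal/mol in a conductor-like polarizable continuum model of toluene, the chloro member one of -46.2 kcal/mol: a difference of 0.7 kcal/mol, too close to call.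

The difference, the chloro member's reaction energy less the tert-butyl member's, is itself a reaction energy: that of a formal exchange, the chloro member's reaction run forwards and the tert-butyl member's run backwards.

The step from the gas phase to the conductor-like model of toluene changes the reaction energy of the tert-butyl member by +0.2 kcal/mol and that of the chloro member by +0.6 kcal/mol: the difference goes from -1.1 kcal/mol to -0.7 kcal/mol, a change of 0.4 kcal/mol.

For 297 pairs from 203 reactions of the class, 0.2 kcal/mol is the median size of a difference's change, 0.3 kcal/mol that of a reaction energy's shift; in eight pairs out of ten the change is 0.5 kcal/mol or less; ranking is possible in the gas phase for 148 pairs: in the conductor-like model of toluene the ranking comes out the same in 139, opposite in none, too close to call in 9; this pair is part of that count.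

If the pair is a new one of this class, take the difference in the conductor-like model of toluene to be its value in the gas phase: within 0.5 kcal/mol of that value eight times out of ten; the ranking is kept in 139 of 148 ranked pairs; single reaction energies are shifted more, but less than twice as much: 0.3 kcal/mol against 0.2 kcal/mol in the median; the counts compare one setting with the other and give no verdict on the continuum model.

In this pair the difference changes by 0.4 kcal/mol, within the rule's 0.5 kcal/mol; and a ranking is possible in the gas phase (the chloro member lower) but not in the conductor-like model of toluene.

How often such an estimate holds was counted on some computed cases of the class; for further cases it may hold less often.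

B3LYP-D3(BJ)/def2-SVP puts the gas-phase reaction energies too high: on the same geometries ωB97M-V/def2-TZVP gives -54.8 kcal/mol for the tert-butyl member and -55.7 kcal/mol for the chloro member.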